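`CC[S@H+:8][Si-:5](C1CC1)C1CC1`

Si5-H8 has to be made and S8-H8 has to be broken in the step drawn as `CC[S@H+:8][Si-:5](C1CC1)C1CC1>>CC[S:8][SiH:5](C1CC1)C1CC1`. As drawn, from left to right, this step is a shift of a hydrogen from sulfur to silicon in the Lewis adduct of a silylene with a single thiol molecule, the second half of the insertion into the S-H bond, computed in the gas phase. The reactant, `CC[SH+:8][Si-:5](C1CC1)C1CC1`, is one neutral molecule with two formal charges in it, a plus on S8 and a minus on Si5. S8 carries an ethyl group and is drawn with three bonds and a defined configuration. Si5 carries two cyclopropyl rings, each attached through one ring carbon, and is also drawn with three bonds, with a lone pair implied by its formal charge. H8 is the one hydrogen on S8, and Si5 bears no hydrogen on this side. The product, `CC[S:8][SiH:5](C1CC1)C1CC1`, is again one molecule, now with no formal charge on any atom. It is a silane in which Si5 has four bonds, one of them to the former H8, and S8 has two. The drawing of the product specifies no configuration at S8. H8 is the one atom that changes its bonding partner between the two sides.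

The geometries, the harmonic frequencies and the energies all come from one level, B3LYP-D3(BJ)/def2-SVP in the gas phase; both reaction energies are taken between the reactant and the product, each at its lowest located minimum, the reactant side's energy being taken off the product side's; the class is one in which one molecule becomes another; 298.15 K, every species an ideal gas at 1 atm; the entropy term means minus the temperature times the entropy of the product side less that of the reactant side, so lost entropy shows as a plus. In electronic energy the reaction energy is -49.1 kcal/mol, in free energy -47.5 kcal/mol: this step's correction comes to +1.6 kcal/mol. By itself the entropy term is +1.3 kcal/mol: no molecule is gained or lost, so almost none of the free motion becomes vibration, or vibration free motion; the remaining +0.3 kcal/mol of the correction comes from zero-point energy and thermal enthalpy. For the 17,607 computed steps of whatever class in which one molecule becomes another, the largest with 26 non-hydrogen atoms, the correction has a median of +0.1 kcal/mol, and four in five lie between -1.6 kcal/mol and +3.1 kcal/mol; a step of an unknown class can go by the rule by the count of molecules: its electronic reaction energy alone, with a margin of 3.0 kcal/mol. Within the class, over 141 counted steps, the correction has its median at +1.3 kcal/mol; +0.5 kcal/mol to +2.2 kcal/mol holds four of five; this step's own correction lies inside that range. The class's own rule puts the reaction energy in free energy of a further step of the class at its electronic reaction energy plus 1.3 kcal/mol, margin 0.9 kcal/mol, that range's farthest reach from its median, which covers at least four in five of the counted steps; the margins told here describe the correction's spread, not the reaction energy's accuracy; this class's margin exceeds half of its median correction (0.9 kcal/mol against 1.3 kcal/mol): four in five counted steps are corrected the same way, by anything from +0.5 kcal/mol to +2.2 kcal/mol, so the class's rule gives the sign rather than the amount. Worked on this step, the rule by the count of molecules keeps -49.1 kcal/mol; the calculation has -47.5 kcal/mol; the two lie 1.6 kcal/mol apart, inside the count's margin of 3.0 kcal/mol. The class's rule on this step: -49.1 kcal/mol plus 1.3 kcal/mol gives -47.8 kcal/mol, which lies 0.3 kcal/mol from the computed -47.5 kcal/mol, inside the class's margin of 0.9 kcal/mol; on this step the class's rule is the closer of the two.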